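The reactant `C[C:7]1=[CH:5][NH:2][CH:1](C)[NH:6]1` is a ring of five atoms. Its saturated carbon C1 bears a methyl group and a hydrogen and stands between the two nitrogens N2 and N6, each of which bears a hydrogen. On the other side of the ring, C5 bears a hydrogen and C7 a methyl group, and the two are drawn with a double bond. C5 is joined to N2, and C7 to N6. In the product `[H]/[N:2]=[CH:5]\[C:7](C)=[NH+:6]/[CH-:1]C` the chain is open. The single bond C1-N2 breaks. N2-C5 and N6-C7 rise to double bonds, C7-C5 drops to a single bond, N6 is drawn with a positive formal charge and C1 with a negative one. With labels the step reads `C[C:7]1=[CH:5][NH:2][CH:1](C)[NH:6]1>>[H]/[N:2]=[CH:5]\[C:7](C)=[NH+:6]/[CH-:1]C`.

From the structures one would expect a costly step. The forecaster reasoned that a carbon-nitrogen single bond is given up while the ring offers no relief in return. It reasoned that the charges are separated in a medium that stabilizes neither of them. The methyl group on the carbon that takes the negative charge was thought to work against that charge, and the methyl group on the other ring carbon was expected to give the positive end only mild help. The forecaster judged the two nitrogens on the saturated carbon to ease the cleavage somewhat. The forecaster concluded that the product should lie above the reactant, so the transition state should come late, with the breaking bond already long and the double bonds already shifted. Since only one bond breaks and the electron shift was thought to go along with it, the path was expected to run in one stage, with no pause on the way.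

Two conventions come before the walk along the path. For the energies, the level is B3LYP-D3(BJ)/def2-SVP in the gas phase and the energies are given in electronic energy, unless something else is named; a barrier is counted from the minimum at the reactant end of the path. For the bonding, the bond orders are of Wiberg's kind, in the IAO basis and the charges are IAO charges.

The quantity to follow is the distance between the saturated carbon and the departing nitrogen. On the way up the calculation gives this state of the ring: 24% into the stretch of the path in which the bonds change, the electronic energy at B3LYP-D3(BJ)/def2-SVP in the gas phase stands at 17.6 kcal/mol above the minimum at the reactant end of the path; C1-N2 is 1.81 Å long (bond order 0.79). Where does the top of the path lie? In the calculation, the transition state comes at 93% of the stretch of the path in which the bonds change. On the position: the blind forecast that the transition state would be late holds: judged by how far the bond changes have come, the transition state is late. The next thing to look at is the same contact beyond the top, where 97% into the stretch of the path in which the bonds change, the electronic energy at B3LYP-D3(BJ)/def2-SVP in the gas phase stands at 55.3 kcal/mol above the minimum at the reactant end of the path; C1-N2 is 2.49 Å long (bond order 0.20). On the course of the bond changes: the blind forecast that the path would run in one stage holds: along the path the bonds change in one stage.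

What remains is the height of the climb. For the path itself the calculation gives a barrier of 56.2 kcal/mol in electronic energy above the minimum at the reactant end of the path at B3LYP-D3(BJ)/def2-SVP in the gas phase. On the same geometries the second level gives a barrier of 62.3 kcal/mol in electronic energy above the minimum at the reactant end of the path at ωB97M-V/def2-TZVP//B3LYP-D3(BJ)/def2-SVP in the gas phase. On the height: the blind forecast of 45.0 kcal/mol for the barrier in electronic energy above the minimum at the reactant end of the path at B3LYP-D3(BJ)/def2-SVP in the gas phase came out 11.2 kcal/mol too low.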